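`[c:3]1([C:6]([N:4]([c:5]2[cH:1]ccc(/C=C/C(=O)OC)c2)[CH2:7]c2ccc(/C=C/C(=O)OC(C)(C)C)cc2)=[O:2])occc1`

What stays the same on both sides of this step: every bond, the furan ring on the carbonyl carbon C6, the benzyl arm through C7 with its tert-butyl ester, and the aryl ring through C5 with its methyl ester. Start and end are drawn alike, as `[c:3]1([C:6]([N:4]([c:5]2[cH:1]ccc(/C=C/C(=O)OC)c2)[CH2:7]c2ccc(/C=C/C(=O)OC(C)(C)C)cc2)=[O:2])occc1`. The moving part is C6-N4, the bond from the carbonyl carbon to the nitrogen. What happens here is a rotation around the carbon-nitrogen bond in an N-aryl amide. Worth noting for the bookkeeping: N4 carries C5, C6 and C7, while C6 carries O2 and the furan carbon C3. The source of both energies and geometries is OrbMol v2, which is a neural network potential.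

The forecaster read C6-N4 as a tertiary amide bond, where turning breaks the overlap between the nitrogen lone pair and the carbonyl. The nitrogen already shared its lone pair weakly with the twisted aryl ring, and the electron-rich furan also donated into the carbonyl in competition with the nitrogen. The forecaster judged that these effects, along with crowding in the planar amide, weakened the bond compared with a simple dialkyl amide and put the barrier well below that of such amides. The start was taken as the usual tertiary anilide arrangement, with C7 beside O2 and the aryl ring, through C5, turned almost perpendicular to the amide plane and stacked loosely against the furan while the oxygen avoided its π cloud. The end, with C5 beside O2 and the benzyl group by the furan, brought repulsion between oxygen and ring and lost the stacking, though the flexible benzyl arm won part of that back, and the forecaster placed it somewhat above the start. At the saddle, the forecaster pictured the nitrogen turning pyramidal and giving up its resonance with the carbonyl, with C6-N4 stretching toward a single-bond length.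

Now the calculation. Barriers start from the starting minimum, in gas-phase electronic energy. The path passes through a saddle point 16.3 kcal/mol above the start. The barrier rests on one initial conformer. The guess for the barrier, 14.0 kcal/mol, lay 2.3 kcal/mol too low. The end lies 4.2 kcal/mol above the start, and that leaves 12.1 kcal/mol for the reverse step. The guess of 2.0 kcal/mol for the end minus the start came out 2.2 kcal/mol too low.

Next, the geometry, atom by atom. C7 and C5 trade places: C7 is on the side of O2 at the outset, C5 at the finish. At the outset the dihedral angle O2-C6-N4-C7 is about -5°, at the top 68°, at the finish about 155°. The torsion O2-C6-N4-C5 goes from about -155° through -68° at the top to about 0°. At the top C7 and C5 straddle the carbonyl plane and lean toward O2. C6-N4 passes from 1.37 Å through 1.43 Å at the top to 1.37 Å. For the axis at the saddle point the guess came to 1.45 Å, 0.02 Å too long. The total of the bond angles around N4 reads about 345° at the top, against 355° at the outset and 356° at the finish. At the outset C6-O2 is 1.22 Å, at the top 1.21 Å, at the finish 1.22 Å. At the outset C6-C3 is 1.48 Å, at the top 1.47 Å, at the finish 1.49 Å. At the top the twist about C5-N4 (zero when flat) comes to about 75°; it is about 90° at the outset and about 80° at the finish.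

One line on the source before the last entries. The potential stands in for ωB97M-V/def2-TZVPD. A turn about C6-C3 comes with the motion. Only one of the two ways over the top was computed.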